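`O=[c:6]1[o:4][c:9](C2CC2)[n:5][s:1]1>>O=[C:6]=[O:4].C1CC1[C:9]#[N+:5][S-:1]`

`O=[c:6]1[o:4][c:9](-c2ccccc2Cl)[n:5][s:1]1>>O=[C:6]=[O:4].Clc1ccccc1[C:9]#[N+:5][S-:1]`

As drawn, from left to right, either reaction is a loss of carbon dioxide from a 1,3,4-oxathiazol-2-one to a nitrile sulfide.

The single change between the two structures is the group on C9: a cyclopropyl ring in the cyclopropyl member, a 2-chlorophenyl ring in the 2-chlorophenyl member. Each reactant is built on a five-membered ring of S1, C6, O4, C9 and N5, in that order around the ring. C6 stands between S1 and O4 and carries a carbonyl oxygen outside the ring; C9 stands between O4 and N5, and N5 is bonded to S1. In both members two ring bonds break, C9-O4 and S1-C6, and no bond forms between atoms that were apart. C6-O4 rises to a double bond. The changed group is attached through one of its ring carbons to C9, an atom at one end of the breaking bond C9-O4. In the 2-chlorophenyl member the chlorine stands on the ring carbon adjacent to the carbon bonded to C9. One product of both members is carbon dioxide, made up of C6, O4 and the carbonyl oxygen. The other is a nitrile sulfide: C9, still bearing the group, is joined to N5 by a triple bond, N5 has a formal positive charge, and S1, bonded to N5 alone, has a formal negative charge.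

No lower barrier is named where the two lie within 1.0 kcal/mol; the barriers are given in electronic energy, in the gas phase; the zero of both barriers is the reactant at its lowest located minimum; no structure is optimised anew for either level: the geometries are those of B3LYP-D3(BJ)/def2-SVP.

At B3LYP/def2-SVP the calculation gives 34.2 kcal/mol for the cyclopropyl member and 31.2 kcal/mol for the 2-chlorophenyl member; the gap is 3.0 kcal/mol, and the lower barrier is the 2-chlorophenyl member's.

At B3LYP-D3(BJ)/def2-SVP, the cyclopropyl member has a barrier of 34.1 kcal/mol and the 2-chlorophenyl member one of 31.0 kcal/mol; the 2-chlorophenyl member's is the lower by 3.1 kcal/mol.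

The cyclopropyl member's barrier moves by -0.1 kcal/mol from B3LYP/def2-SVP to B3LYP-D3(BJ)/def2-SVP, the 2-chlorophenyl member's by -0.2 kcal/mol: the gap (the 2-chlorophenyl member's barrier less the cyclopropyl member's) goes from -3.0 kcal/mol to -3.1 kcal/mol and so moves by 0.1 kcal/mol.

Taking the counted pairs of the class together, 189 pairs of 157 reactions, the sizes of the moves have these medians: 0.2 kcal/mol for a barrier, 0.1 kcal/mol for a gap; for eight of ten gaps the move is 0.3 kcal/mol or less; among the 73 pairs with a called gap at B3LYP/def2-SVP the order is the same at B3LYP-D3(BJ)/def2-SVP for 62, the other way round for none and too close to call for 11; the count takes in this pair too.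

When a further pair of the class is taken up, the gap at B3LYP-D3(BJ)/def2-SVP is usually found within 0.3 kcal/mol of the gap at B3LYP/def2-SVP; a barrier by itself moves by 0.2 kcal/mol in the median, at least twice as far as a gap (0.1 kcal/mol); none of these numbers says how accurate either level is.

This pair's gap moves by 0.1 kcal/mol, within the allowance of 0.3 kcal/mol; the 2-chlorophenyl member has the lower barrier at B3LYP/def2-SVP and at B3LYP-D3(BJ)/def2-SVP alike: the order holds.

How often such an estimate holds was counted on some computed cases of the class; for further cases it may hold less often.

B3LYP-D3(BJ)/def2-SVP puts the barriers too low: on the same geometries ωB97M-V/def2-TZVP gives 40.0 kcal/mol for the cyclopropyl member and 38.3 kcal/mol for the 2-chlorophenyl member.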